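At the reactant end of the path stand two molecules, `[O-][N+]#CBr` and `C/C=C/SC`, and the step as drawn runs `Br[C:2]#[N+:4][O-:3].CS/[CH:7]=[CH:6]/C>>CS[C@@H:7]1[O:3][N:4]=[C:2](Br)[C@H:6]1C`. As drawn, from left to right, this step is a 1,3-dipolar cycloaddition of a nitrile oxide to an alkene.

Take the nitrile oxide atom by atom. C2 carries the bromine and is joined to N4 by a triple bond. N4 carries O3; N4 has the positive formal charge and O3 the negative one. In the alkene, C6 and C7 share the double bond. C7 carries the methylthio group and C6 the methyl group, and each of the two also carries one hydrogen.

Now compare the two sides of the arrow. Two bonds form, C2-C6 and O3-C7. C2 and O3 are the two ends of the nitrile oxide unit: C2 goes to C6, and O3 goes to C7. C6-C7 drops to a single bond. C2-N4, triple on the left, stands double on the right. The new ring has five atoms: C2, N4, O3, C7 and C6. C2 keeps its bromine, C6 its methyl group and C7 its methylthio group. The drawing leaves three things open: where the transition state stands, how high it is, and in what order the two new bonds appear.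

Where on the path does the transition state lie? 22% of the stretch of the path in which the bonds change lies before the transition state.

Now for the energies. Unless something else is named, barriers are counted from the complex of the two partners and given in electronic energy, in the gas phase, at B3LYP-D3(BJ)/def2-SVP. How high is the transition state? The calculation finds a barrier that comes to 10.2 kcal/mol in electronic energy above the complex of the two partners at B3LYP-D3(BJ)/def2-SVP in the gas phase. Beside it stands a barrier that comes to 14.0 kcal/mol in electronic energy above the complex of the two partners at ωB97M-V/def2-TZVP//B3LYP-D3(BJ)/def2-SVP in the gas phase.

Bond orders come in next. Bond orders are Wiberg bond orders in the IAO basis. How much of their change have the two forming bonds made at the transition state? The two forming bonds have made 21% of their change in bond order at the transition state, on average: by that measure (under 40% early, over 60% late) it is early; where it lies on the way, in per cent of the stretch, is another measure.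

Do C2-C6 and O3-C7 change together or one after the other? Along the path O3-C7 lags behind C2-C6. C2-C6 has made half of its change by 35% of the stretch of the path in which the bonds change, and O3-C7 has made half of its change by 61% of that stretch. Along the path the bonds change in one stage.

What do C2-C6 and O3-C7 look like further along the path? 50% of the way along the stretch of the path in which the bonds change, the electronic energy at B3LYP-D3(BJ)/def2-SVP in the gas phase lies 1.2 kcal/mol below the complex of the two partners; C2-C6 measures 1.79 Å (bond order 0.74), O3-C7 measures 2.36 Å (0.38).

And where do C2-C6 and O3-C7 stand near the close of that stretch? 97% of the way along that stretch, the energy lies at -36.0 kcal/mol; C2-C6 measures 1.53 Å (bond order 0.96), O3-C7 measures 1.64 Å (0.81).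

The path goes on beyond the point at 97% of that stretch: the energy there is still 7.7 kcal/mol above the minimum at the product end of the path. The step comes with a -43.7 kcal/mol reaction energy in electronic energy between the minima at the two ends of the path at B3LYP-D3(BJ)/def2-SVP in the gas phase. For steps of this kind the more reliable ωB97M-V/def2-TZVP puts the reaction energy about 10 kcal/mol lower than B3LYP-D3(BJ)/def2-SVP does, which would make it about -54 kcal/mol for this step.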